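Groups at the reacting atoms first, in `CC(=O)[CH:9]=[N+:2]=[N-:7].C[C:1]#[C:6]C1OCCO1>>CC(=O)[C@@H:9]1[N:2]=[N:7][C:1](C)=[C:6]1C1OCCO1`. On the diazo side, C9 bears a hydrogen and an acetyl group, and its double bond runs to N2, the central nitrogen, which has the formal positive charge; N7 is the terminal nitrogen, with the formal negative charge. On the alkyne side, C1 bears a methyl group, and C6 bears a dioxolane ring, attached through the carbon between the ring's two oxygens. The step drawn here, read from left to right, is a 1,3-dipolar cycloaddition of a diazo compound to an alkyne. Two bonds form, C9-C6 and N7-C1. C9-N2 drops to a single bond, and the triple bond C6-C1 drops to a double bond. The product has a new five-membered ring made of C9, N2, N7, C1 and C6, with no formal charge left on either nitrogen. C9 is now a stereocentre, and the ring's carbon-carbon double bond carries the methyl group at C1 and the dioxolane ring at C6. On geometries from B3LYP-D3(BJ)/def2-SVP throughout: electronic energies in the gas phase, with barriers from the complex of the two partners. Between M06-2X/def2-TZVP and ωB97M-V/def2-TZVP this step's barrier moves by -1.9 kcal/mol: from 25.1 kcal/mol to 23.2 kcal/mol. The moves of 54 steps computed alike in its class have the median -1.5 kcal/mol; eight of ten moves range from -2.1 kcal/mol to -1.1 kcal/mol: this step lies inside that span. For a next step computed alike, put the ωB97M-V/def2-TZVP barrier at the M06-2X/def2-TZVP barrier plus the class's median, allowance 0.6 kcal/mol: eight of ten or more of the steps counted came within the allowance. With no median added, this step's two barriers, 25.1 kcal/mol and 23.2 kcal/mol, are 1.9 kcal/mol apart; the sum with the median is 23.6 kcal/mol, 0.4 kcal/mol the distance left: within the allowance. This step does not belong to the 54 steps counted.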